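You have a cyano group on a three-membered carbon ring in front of you, and here is the step as drawn: `C[C@@H]1[C@H](C)[C@@H:8]1[C:3]#[N:5]>>C[C@@H]1[C@H](C)[C@@H:8]1[N+:5]#[C-:3]`. What changes in this step is this: a carbon-nitrogen bond forms and a carbon-carbon bond breaks; the class of this step holds steps that start from one molecule, taken from two public data sets and computed anew, that share one pattern of such changes with it. Of a structure only the changing bonds, and which of them have an atom in common, decide on membership; 10 non-hydrogen atoms is the largest member's size.

What is the reactant? It is a cyclopropane in which every ring carbon bears a substituent. C8 carries the cyano group and one hydrogen, and each of the two ring carbons bonded to C8 carries one methyl group and one hydrogen. The drawing specifies the configuration at all three ring carbons. Now look at the cyano group itself. C3 is joined to C8 by a single bond and to N5 by a triple bond, N5 has no other neighbour, and neither atom bears a formal charge. Which bonds change? C8-C3 breaks and C8-N5 forms, so the group changes the atom through which it is attached to C8. What is new in the product? It is an isocyanide, an isomer of the reactant: C8 now bears N5, N5 carries a formal plus charge, and C3, bonded to N5 alone by the triple bond, carries a formal minus charge.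

Geometries from B3LYP-D3(BJ)/def2-SVP; on them electronic energies in the gas phase, barriers from the minimum at the reactant end of the path. This step's barrier is 62.0 kcal/mol at M06-2X/def2-TZVP and 61.1 kcal/mol at ωB97M-V/def2-TZVP: it moves by -0.9 kcal/mol. The 297 steps of its class computed alike show -0.6 kcal/mol in the median for that change, eight of ten between -1.4 kcal/mol and +2.3 kcal/mol: this step lies inside that span. The class moves by -0.6 kcal/mol in the median, by less than its allowance; on a single step the median may help or not; for a next step of this class computed alike, add the class's median to its barrier at M06-2X/def2-TZVP and allow 2.9 kcal/mol either way for the barrier at ωB97M-V/def2-TZVP: it held in eight of ten or more of these steps. Taken as it is, this step's barrier at M06-2X/def2-TZVP misses the one at ωB97M-V/def2-TZVP by 0.9 kcal/mol; adding the median gives 61.4 kcal/mol and leaves 0.3 kcal/mol: within the allowance. This step is one of the 297 steps counted.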